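In `CC(=O)N(C)[C:6](=[CH2:7])[CH2:9][S@@:8](C)=[O:4]>>CC(=O)N(C)[C:6]([CH2:7][O:4][S:8]C)=[CH2:9]`, the bond to be made is C7-O4 and the bond to be broken is C9-S8. The step drawn here, read from left to right, is a [2,3]-sigmatropic rearrangement of an allylic sulfoxide or selenoxide (the Mislow-Evans type). The reactant is an allylic sulfoxide: the sulfur S8 carries a methyl group, the doubly bonded oxygen O4 and the methylene carbon C9. C9 is attached to C6, and C6 is double-bonded to the terminal methylene carbon C7. C6 also bears an amide nitrogen, which carries a methyl group and an acetyl group. The product is a sulfenate ester and still an amide: O4 stands between S8 and the methylene carbon C7, S8 has the methyl group as its other partner, and the amide nitrogen is on a carbon with a terminal methylene group, C9. C6-C9 rises to a double bond. C7-C6 drops to a single bond, and S8-O4 drops to a single bond. Both ends of the allyl unit, C7 and C9, carry two hydrogens each, and the nitrogen stands on the middle carbon C6. At the transition state the reacting atoms C7, C6, C9, S8 and O4 form a ring of five atoms. S8 is drawn with a defined configuration in the reactant and with none in the product. The energies are electronic, in the gas phase; the two levels differ in how the energy is computed, not in the structures: the geometries are those of B3LYP-D3(BJ)/def2-SVP; reaction energies are differences between the reactant and the product, each at its lowest located minimum. For this step the calculation gives a reaction energy of -7.8 kcal/mol at B3LYP-D3(BJ)/def2-SVP and of 2.8 kcal/mol at B3LYP-D3(BJ)/def2-TZVP: the reaction energy shifts by +10.6 kcal/mol; the two levels give the reaction energy opposite signs. For this class (139 counted steps), the same change of level shifts the reaction energy by +11.6 kcal/mol in the median, by +6.5 kcal/mol to +13.0 kcal/mol in eight of ten; among those counted, this step lies inside that span. As to a further step of the class, the estimate of the reaction energy at B3LYP-D3(BJ)/def2-TZVP is the value at B3LYP-D3(BJ)/def2-SVP plus 11.6 kcal/mol, with a margin of 5.1 kcal/mol (how far that span reaches from its median); what the margin covers is the shift's spread among the counted steps, not the error of either level. Applied to this step, the rule turns -7.8 kcal/mol into 3.8 kcal/mol (plus 11.6 kcal/mol), where B3LYP-D3(BJ)/def2-TZVP gives 2.8 kcal/mol, 1.0 kcal/mol away, inside the margin.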